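How close can a forecast made from the structures alone come to the real shape and height of this ring closure?

Let us begin with what the forecaster had in front of it and what it lacked. It had the two structures, the bonds that change, the level and the medium, and it saw no number of the calculation. Here partner A is `C/[N:2]=[N+:1](/C)[O-:4]`, which bears N1, N2 and O4, and partner B is `[CH2:3]=[CH:9]OC`, which bears C3 and C9.

Look at the drawings first. N2 carries a methyl group and is double-bonded to N1, which carries the second methyl group and O4. N1 bears a formal positive charge and O4 a formal negative one. In partner B, C9 carries the methoxy group and C3 is a methylene end. Two bonds form, N2-C9 and O4-C3, and the product ring holds five atoms: C9, N2, N1, O4 and C3. C9-C3 drops to a single bond, and N2-N1 does the same.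

From these structures the forecaster reasoned that pairing N2 with C9 and O4 with C3 would miss the most natural partnership of donor and acceptor. It expected charge transfer to give the step limited help, and it expected the free-energy barrier to carry the cost of bringing two molecules together. The forecaster pictured N2 as the more electrophilic nitrogen and C9 as the carbon best able to carry developing positive character. It expected N2-C9 to be the more advanced of the two new bonds, and it expected O4-C3 to remain the longer one. The forecaster concluded that both distances would stay above their final values with the pi systems clearly engaged, and that the transition state would be central along the path.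

Now to the calculation. Unless something else is named, an energy here is a free energy (harmonic, 1 atm) at ωB97M-V/def2-TZVP on geometries from B3LYP-D3(BJ)/def2-SVP in the gas phase, and a barrier is counted from the separated molecules. This step's numbers are for its exo transition state, which lies above the endo one.

The frontier orbitals of the pair include the HOMO of partner B at -6.1 eV at B3LYP-D3(BJ)/def2-SVP and the LUMO of partner A at -1.1 eV at B3LYP-D3(BJ)/def2-SVP. The gap from the HOMO of partner B to the LUMO of partner A at B3LYP-D3(BJ)/def2-SVP, 5.1 eV, is smaller than the gap from the HOMO of partner A to the LUMO of partner B at B3LYP-D3(BJ)/def2-SVP, 7.7 eV.

Next comes the price of reaching the saddle point, paid by each partner as distortion. The electronic distortion energy of partner A at B3LYP-D3(BJ)/def2-SVP in the gas phase, 30.3 kcal/mol, is larger than that of partner B, 15.7 kcal/mol. For the climb in electronic energy, the 30.3 kcal/mol of electronic energy to distort partner A, the 15.7 kcal/mol of electronic energy to distort partner B and the electronic interaction energy of -18.4 kcal/mol between them add up to the barrier of 27.6 kcal/mol in electronic energy above the separated molecules at B3LYP-D3(BJ)/def2-SVP in the gas phase. Moving to free energy, on the geometries optimised at B3LYP-D3(BJ)/def2-SVP, the saddle point's and those of the minima on both sides, the barrier in free energy (harmonic, 1 atm) above the separated molecules in the gas phase comes to 41.4 kcal/mol at B3LYP-D3(BJ)/def2-SVP, 40.4 kcal/mol at B3LYP-D3(BJ)/6-31G(d), 46.2 kcal/mol at B3LYP-D3(BJ)/def2-TZVP, 47.3 kcal/mol at M06-2X/def2-TZVP and 47.1 kcal/mol at ωB97M-V/def2-TZVP. The blind forecast of 30.0 kcal/mol for the barrier in free energy (harmonic, 1 atm) above the separated molecules at ωB97M-V/def2-TZVP//B3LYP-D3(BJ)/def2-SVP in the gas phase came out 17.1 kcal/mol too low. For the step as a whole, the calculation gives a reaction energy of -0.8 kcal/mol in free energy (harmonic, 1 atm) between the separate, relaxed molecules of the two sides at ωB97M-V/def2-TZVP//B3LYP-D3(BJ)/def2-SVP in the gas phase.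

Let us turn to the geometry, one new bond at a time. The ring closes with an N2-C9 distance of 1.48 Å at the product end of the path, and the optimised saddle point has an N2-C9 distance of 2.13 Å at the transition state. The forecast of 2.15 Å for N2-C9 came out 0.02 Å too long, which counts as a hit. On the oxygen side, the ring closes with an O4-C3 distance of 1.42 Å at the product end of the path, and the saddle point has an O4-C3 distance of 1.93 Å at the transition state. The forecast of 2.25 Å for O4-C3 came out 0.32 Å too long.

What remains is the bonding itself. By bond order is meant the Wiberg bond order in the IAO basis, by charge the IAO charge, at B3LYP-D3(BJ)/def2-SVP. Across the two new contacts the saddle point carries a bond order of 0.41 for N2-C9 at the transition state and a bond order of 0.48 for O4-C3. The three remaining bonds of the reacting frame carry a bond order of 1.27 for N2-N1, a bond order of 1.38 for C9-C3 and a bond order of 1.19 for N1-O4. Turning those figures into progress, N2-C9 stands at 44% of its change in bond order, and O4-C3 stands at 49% of its change in bond order. The forecast that N2-C9 would be the more advanced bond and O4-C3 the longer one does not hold: O4-C3 is shorter and, by bond order, slightly ahead. On average the two forming bonds stand at 46% of their change in bond order. The blind forecast that the transition state would be central holds: the saddle point is central.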